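Question: which bonds have to be made and broken in `N#C[C:5](=[CH2:3])[CH-:4][N+:1]#[C:2]c1cccc(C(F)(F)F)c1>>N#C[C:5]1=[CH:4][N:1]=[C:2](c2cccc(C(F)(F)F)c2)[CH2:3]1`, and what stands on each side of this step?

C2-C3 is the one bond that has to be made, and no pair of atoms joined on the left stands apart on the right. The step drawn here, read from left to right, is a 1,5-electrocyclisation of a C-vinyl nitrile ylide.

The reactant is an open chain of five reacting atoms, running C3, C5, C4, N1, C2. C3 is a methylene end, joined by a double bond to C5. C5 bears the cyano group and is joined by a single bond to C4. C4 carries one hydrogen and the formal negative charge. N1 carries the formal positive charge and is joined by a triple bond to C2. C2, the other end of the chain, bears a phenyl ring with a trifluoromethyl group meta to that link.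

The product has no formal charges. Its two former chain ends are joined, and the five reacting atoms now make a five-membered ring with N1 as its one nitrogen. C2-C3 is the new bond. C5-C3 drops to a single bond. C4-C5 rises to a double bond. C2-N1 is drawn triple on the left and double on the right. The ring holds two double bonds, C2-N1 and C4-C5, and C3 is its one ring atom with two hydrogens.

Both levels are run on one set of geometries, from B3LYP-D3(BJ)/def2-SVP; the energies are electronic, in the gas phase; a reaction energy is the difference between the reactant and the product, each at its lowest located minimum. The reaction energy of this step is -50.7 kcal/mol at M06-2X/def2-TZVP, -53.8 kcal/mol at ωB97M-V/def2-TZVP; the shift is -3.1 kcal/mol. Within the class, over 145 counted steps, the same change of level shifts the reaction energy by -3.9 kcal/mol in the median, by -4.3 kcal/mol to -3.1 kcal/mol in eight of ten; among those counted, this step lies at the upper end of that span. Given a further step of the class, its reaction energy at M06-2X/def2-TZVP less 3.9 kcal/mol stands for the one at ωB97M-V/def2-TZVP, allowing 0.8 kcal/mol, as far as that span reaches from the median; such a margin covers the move from one level to the other and says nothing of the error left at the second. Worked on this step, -50.7 kcal/mol less 3.9 kcal/mol makes -54.6 kcal/mol; the calculation at ωB97M-V/def2-TZVP has -53.8 kcal/mol; the difference, 0.8 kcal/mol, is inside the margin; the rule aside, 3.1 kcal/mol separates the value at M06-2X/def2-TZVP from the value at ωB97M-V/def2-TZVP.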